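Reading the drawing first: `O=[N+]([O-])c1ccc(/[CH:1]=[CH:8]\[CH2:7][O:6][CH:5]=[CH2:3])cc1>>O=[N+]([O-])c1ccc([C@@H:1]([CH2:3][CH:5]=[O:6])[CH:8]=[CH2:7])cc1`. The para-nitrophenyl group sits on C1, one end of a cis double bond between C1 and C8. C8 is joined to the methylene carbon C7, C7 to the ether oxygen O6, and O6 to a vinyl group made up of C5 and its end carbon C3. Apart from their neighbours in the chain, C3, C5, C7 and C8 carry only hydrogen. C3 and C1 stand at the two ends of this chain, so a ring of six atoms can close: C1, C8, C7, O6, C5 and C3. The bond C3-C1 forms and O6-C7 breaks. C5-O6 rises to a double bond, as does C7-C8, while C3-C5 and C8-C1 each drop to a single bond. The product is the aldehyde `[CH2:7]=[CH:8][C@H:1]([CH2:3][CH:5]=[O:6])c1ccc([N+](=O)[O-])cc1`, with C1 now a stereocentre.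

Both paths make and break these same bonds and reach this same product. They go by different names. At the saddle point of the chair path, the six ring atoms lie roughly as in the chair form of cyclohexane, and on the boat path as in its boat form.

The forecaster argued that a chair would ordinarily have a clear edge over a boat, because it would keep the two partial bonds staggered. It reasoned that the cis aryl group on C1 would be pushed into a pseudoaxial position in the chair, leaning over the ring toward C5. The forecaster expected that the boat could place that group outward, away from the forming bond. The forecaster judged that the chair would still have the lower barrier, and that the boat would lie above it by less than in the case without the cis group.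

The setting, unless another is named: electronic energy, ωB97M-V/def2-TZVP//B3LYP-D3(BJ)/def2-SVP, the gas phase, with a barrier measured from the reactant at its lowest located minimum. For the order of the two paths, the blind forecast that the chair path would have the lower barrier holds: the barrier in electronic energy above the reactant at its lowest located minimum at ωB97M-V/def2-TZVP//B3LYP-D3(BJ)/def2-SVP in the gas phase on the boat path, 41.1 kcal/mol, is higher than that on the chair path, 36.4 kcal/mol. The blind forecast of 2.5 kcal/mol for the gap by which the chair path would lie below the other, both barriers taken in electronic energy above the reactant at its lowest located minimum at ωB97M-V/def2-TZVP//B3LYP-D3(BJ)/def2-SVP in the gas phase, came out 2.2 kcal/mol too small.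

Now to the saddle points themselves, one path at a time. The bond orders are of Wiberg's kind, in the IAO basis, at B3LYP-D3(BJ)/def2-SVP. The optimised chair structure has C3-C1 at 2.40 Å and O6-C7 at 1.97 Å at the chair transition state, and on average the two forming and breaking bonds stand at 45% of their change in bond order. At the chair transition state, C3-C1 is less advanced than O6-C7, with a synchronicity of 0.67 at the chair transition state. Turning to the boat path, the saddle point has C3-C1 at 2.49 Å and O6-C7 at 2.02 Å at the boat transition state, and on average the two forming and breaking bonds stand at 45% of their change in bond order. O6-C7 is further along than C3-C1 at the boat transition state, with a synchronicity of 0.60 at the boat transition state.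

Next come the two paths side by side. The chair path is favoured over the boat path, of the paths computed: the barrier in electronic energy above the reactant at its lowest located minimum at ωB97M-V/def2-TZVP//B3LYP-D3(BJ)/def2-SVP in the gas phase of the chair path lies 4.7 kcal/mol below that of the boat path. Both paths end at the same aldehyde, and the reaction energy in electronic energy between the reactant and the product, each at its lowest located minimum at ωB97M-V/def2-TZVP//B3LYP-D3(BJ)/def2-SVP in the gas phase on the boat path, -16.0 kcal/mol, and that on the chair path, -16.0 kcal/mol, are about the same. As for the place of the saddle point along the path, the transition state is central in both paths. The synchronicity at the boat transition state, 0.60, is smaller than that at the chair transition state, 0.67. One further pair of barriers belongs here: the barrier in electronic energy above the reactant at its lowest located minimum at B3LYP-D3(BJ)/def2-SVP in the gas phase on the chair path, 30.7 kcal/mol, is lower than that on the boat path, 34.2 kcal/mol.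

The geometries can be compared bond by bond. For the breaking bond, O6-C7 at the boat transition state, 2.02 Å, is longer than that bond at the chair transition state, 1.97 Å. For the forming bond, C3-C1 at the boat transition state, 2.49 Å, is longer than that bond at the chair transition state, 2.40 Å. Does the barrier go along with the C3-C1 distance at the transition state here?

In this pair the lower barrier in electronic energy above the reactant at its lowest located minimum at ωB97M-V/def2-TZVP//B3LYP-D3(BJ)/def2-SVP in the gas phase goes with the shorter C3-C1 distance at the transition state.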